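Here is the step on the board: `Cl[C:4]([CH:1]=[C:10]=[O:7])=[O:9].COCC[CH:6]=[O:3]>>COCC[C@H:6]1[O:9][C:4](Cl)=[CH:1][C:10](=[O:7])[O:3]1`. What sits on the reacting atoms? On the left, C10 is the central carbon of a ketene, double-bonded to O7 and to C1. Next door, C1 carries C4, and C4 holds a chlorine and the carbonyl oxygen O9. In the partner, C6 is an aldehyde carbon with O3 double-bonded to it, and it bears a hydrogen and a chain that ends in a methoxy group. Compare the two sides of the arrow. O9-C6 forms and C10-O3 forms. C4-C1 rises to a double bond, while O9-C4, C1-C10 and C6-O3 each drop to a single bond. The product holds a ring of six atoms.

As drawn, from left to right, this step is a [4+2] cycloaddition of an alpha-oxoketene with a carbonyl compound to a 1,3-dioxin-4-one.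

How high is the barrier of this step? And which number do you quote, when one saddle point carries several? The level is ωB97M-V/def2-TZVP//B3LYP-D3(BJ)/def2-SVP in the gas phase and the energies are given in electronic energy, unless something else is named; a barrier is counted from the separated molecules. On that footing the calculation gives a barrier in electronic energy above the separated molecules at ωB97M-V/def2-TZVP//B3LYP-D3(BJ)/def2-SVP in the gas phase that comes to 3.9 kcal/mol. With zero-point energy you have a barrier in electronic energy with zero-point energy above the separated molecules at ωB97M-V/def2-TZVP//B3LYP-D3(BJ)/def2-SVP in the gas phase that comes to 6.4 kcal/mol.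

What is the enthalpy of activation? It is the heat taken up at constant pressure on the way from the starting molecules to the saddle point. Here that is a barrier in enthalpy above the separated molecules at ωB97M-V/def2-TZVP//B3LYP-D3(BJ)/def2-SVP in the gas phase that comes to 5.6 kcal/mol. Free energy comes next, with a barrier in free energy (harmonic, 1 atm) above the separated molecules at ωB97M-V/def2-TZVP//B3LYP-D3(BJ)/def2-SVP in the gas phase that comes to 19.8 kcal/mol. Another treatment of the low modes gives a barrier in free energy (low modes after Grimme, 1 atm) above the separated molecules at ωB97M-V/def2-TZVP//B3LYP-D3(BJ)/def2-SVP in the gas phase that comes to 20.6 kcal/mol. The standard state comes next, and the harmonic treatment has a barrier in free energy (harmonic, 1 M) above the separated molecules at ωB97M-V/def2-TZVP//B3LYP-D3(BJ)/def2-SVP in the gas phase that comes to 17.9 kcal/mol. The treatment after Grimme has a barrier in free energy (low modes after Grimme, 1 M) above the separated molecules at ωB97M-V/def2-TZVP//B3LYP-D3(BJ)/def2-SVP in the gas phase that comes to 18.7 kcal/mol.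

From where do you count? All of these start from the separated molecules. The two partners also form a complex, and that complex is a zero of its own. How far apart do the two zeros lie? Counted from the complex of the two partners the barrier in electronic energy at B3LYP-D3(BJ)/def2-SVP in the gas phase is 6.0 kcal/mol higher than counted from the separated molecules. One caution: in a basis of this size each partner borrows the other's basis functions once the two are close, which lowers the complex and the transition state by a few kcal/mol against the separated molecules (basis-set superposition). Now take the complex itself as the start. The calculation gives a barrier in electronic energy above the complex of the two partners at ωB97M-V/def2-TZVP//B3LYP-D3(BJ)/def2-SVP in the gas phase that comes to 7.5 kcal/mol. Beside it stands a barrier in free energy (low modes after Grimme, 1 M) above the complex of the two partners at ωB97M-V/def2-TZVP//B3LYP-D3(BJ)/def2-SVP in the gas phase that comes to 10.8 kcal/mol.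

Where does the step lead? The step has a -15.1 kcal/mol reaction energy in electronic energy between the minima at the two ends of the path at B3LYP-D3(BJ)/def2-SVP in the gas phase. It also has a -17.8 kcal/mol reaction energy in electronic energy between the minima at the two ends of the path at ωB97M-V/def2-TZVP//B3LYP-D3(BJ)/def2-SVP in the gas phase.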